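What happens to the atoms in this step, and what can I carry over to a further step like it?

Start with the drawing, `C[C:8]#[N+:3][C-:6](Oc1ccccc1)[CH:7]=[CH2:5]>>C[C:8]1=[N:3][C:6](Oc2ccccc2)=[CH:7][CH2:5]1`, and with what sits at the atoms that react: a methyl group on C8, a phenoxy group on C6, one hydrogen on C7 and two hydrogens on C5.

As drawn, from left to right, this step is a 1,5-electrocyclisation of a C-vinyl nitrile ylide.

The reactant is an open chain running from C8 through N3 and C6 to C7 and C5. Its triple bond lies at the C8 end and its double bond at the C5 end, and it bears two formal charges, positive on N3 and negative on C6. The product is a neutral five-membered ring of four carbons and one nitrogen. C8-C5 is the new bond, and it joins the two ends of the chain. No bond breaks. C7-C5 drops to a single bond, and C6-C7 rises to a double bond. The triple bond of the reactant appears as a double bond in the product. On the product side, C8 is bonded to three atoms, its methyl carbon, N3 and C5, where the reactant gives it two partners. C5 is now a methylene carbon held between C7 and C8.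

By reaction energy is meant the difference between the reactant and the product, each at its lowest located minimum; electronic energies in the gas phase are used throughout; the two levels differ in how the energy is computed, not in the structures: the geometries are those of B3LYP-D3(BJ)/def2-SVP. From B3LYP-D3(BJ)/def2-SVP to ωB97M-V/def2-TZVP this step's reaction energy goes from -43.7 kcal/mol to -52.5 kcal/mol; that is a shift of -8.8 kcal/mol. Over 99 counted steps of this class, the median shift is -8.9 kcal/mol and eight of ten fall between -9.8 kcal/mol and -7.5 kcal/mol; this step, one of those counted, lies inside that span. For a further step of this class, the reaction energy at ωB97M-V/def2-TZVP is estimated as the one at B3LYP-D3(BJ)/def2-SVP less 8.9 kcal/mol, allowing 1.4 kcal/mol, that span's farthest reach from its median; that margin is on the change of level alone. Worked on this step, -43.7 kcal/mol less 8.9 kcal/mol makes -52.6 kcal/mol; the calculation at ωB97M-V/def2-TZVP has -52.5 kcal/mol, a gap of 0.1 kcal/mol, inside the margin.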